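Question: for the cycloaddition `Cl[C:2]([CH:1]=[CH2:4])=[CH2:9].O=C/[CH:8]=[CH:5]/c1ccco1>>O=C[C@@H:8]1[CH2:4][CH:1]=[C:2](Cl)[CH2:9][C@H:5]1c1ccco1`, how high is the barrier, and how does the number depend on the level at which it is evaluated?

Two bonds have to be made: C4-C8 forms and C9-C5 forms. No sigma bond is broken. Within `Cl[C:2]([CH:1]=[CH2:4])=[CH2:9]`, C4-C1 drops to a single bond and C2-C9 drops to a single bond, while C1-C2 rises to a double bond. Within `O=C/[CH:8]=[CH:5]/c1ccco1`, C8-C5 drops to a single bond. The chlorine stays on C2, the aldehyde group stays on C8 and the furyl group stays on C5, so the product `O=C[C@@H:8]1[CH2:4][CH:1]=[C:2](Cl)[CH2:9][C@H:5]1c1ccco1` is a cyclohexene that carries all three.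

At the saddle point the reacting atoms C1, C2, C9, C5, C8 and C4 form a ring of six atoms, with the diene part s-cis and the approach exo. This saddle point and the minima on both sides were optimised at B3LYP-D3(BJ)/def2-SVP, and every other level named below is a single point on those structures.

How high does the saddle point lie above the two molecules, and what does each level make of it? On the convention: what follows is electronic energy at B3LYP-D3(BJ)/def2-SVP in the gas phase wherever nothing else is named, with each barrier counted from the separated molecules. The geometry's own level yields a barrier in electronic energy above the separated molecules at B3LYP-D3(BJ)/def2-SVP in the gas phase that comes to 12.3 kcal/mol. The product side is described by a -38.0 kcal/mol reaction energy in electronic energy between the separate, relaxed molecules of the two sides at B3LYP-D3(BJ)/def2-SVP in the gas phase.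

What remains when the dispersion term is left out? The answer is a barrier in electronic energy above the separated molecules at B3LYP/def2-SVP//B3LYP-D3(BJ)/def2-SVP in the gas phase that comes to 24.7 kcal/mol. Stated as a shift, at B3LYP-D3(BJ)/def2-SVP, in electronic energy, the D3(BJ) dispersion term lowers the barrier, counted from the separated molecules, by 12.4 kcal/mol.

Next, the other basis set. The single point there comes out as a barrier in electronic energy above the separated molecules at B3LYP-D3(BJ)/def2-TZVP//B3LYP-D3(BJ)/def2-SVP in the gas phase that comes to 17.4 kcal/mol. Against the geometry's own level, in electronic energy in the gas phase, the change from B3LYP-D3(BJ)/def2-SVP to B3LYP-D3(BJ)/def2-TZVP//B3LYP-D3(BJ)/def2-SVP raises the barrier, counted from the separated molecules, by 5.1 kcal/mol.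

Two levels remain. For the one with the basis set of the geometry, in electronic energy in the gas phase, the change from B3LYP-D3(BJ)/def2-SVP to PBE0-D3(BJ)/def2-SVP//B3LYP-D3(BJ)/def2-SVP lowers the barrier, counted from the separated molecules, by 2.0 kcal/mol. The other one has a barrier in electronic energy above the separated molecules at M06-2X/def2-TZVP//B3LYP-D3(BJ)/def2-SVP in the gas phase that comes to 18.2 kcal/mol.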